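In `C[C:7](C)(c1ccc(Cl)cc1)[C:8](=[O:3])[N-:6][Br:9]>>C[C:7](C)(c1ccc(Cl)cc1)[N:6]=[C:8]=[O:3].[Br-:9]` one bond forms, C7-N6, and two break, C7-C8 and N6-Br9. C8-N6 rises to a double bond. On the left, C7 carries two methyl groups, a chlorophenyl ring and the carbonyl carbon C8, while N6 bears the negative charge and the bromine. On the right, C7 is bonded to N6, and Br9 stands alone as an anion.

The step drawn here, read from left to right, is a Hofmann rearrangement of an N-haloamide anion to an isocyanate and a halide ion.

Between these two ends lies a saddle point. How high is it, and counted from where? Does that height stay one number when the kind of energy changes, when the method changes, or when the surrounding medium changes?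

Start with the bare electronic energy. For everything that comes next, unless something else is named, barriers are counted from the reactant at its lowest located minimum and given in electronic energy, in a conductor-like polarizable continuum model of water, at ωB97M-V/def2-TZVP//B3LYP-D3(BJ)/ma-def2-SVP (with p functions on hydrogen); the geometries were optimised in that medium too. The saddle point carries a barrier that comes to 19.5 kcal/mol in electronic energy above the reactant at its lowest located minimum at ωB97M-V/def2-TZVP//B3LYP-D3(BJ)/ma-def2-SVP (with p functions on hydrogen) in a conductor-like polarizable continuum model of water.

What do the vibrations of the molecule add to that? Zero-point energy is the vibrational energy that a molecule retains even in its lowest vibrational state. Once it enters, the step shows a barrier that comes to 17.9 kcal/mol in electronic energy with zero-point energy above the reactant at its lowest located minimum at ωB97M-V/def2-TZVP//B3LYP-D3(BJ)/ma-def2-SVP (with p functions on hydrogen) in a conductor-like polarizable continuum model of water.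

The next question concerns heat. What does the step look like as enthalpy? The saddle point then has a barrier that comes to 18.2 kcal/mol in enthalpy above the reactant at its lowest located minimum at ωB97M-V/def2-TZVP//B3LYP-D3(BJ)/ma-def2-SVP (with p functions on hydrogen) in a conductor-like polarizable continuum model of water.

And as free energy, with every vibrational mode treated alike? The calculation arrives at a barrier that comes to 17.3 kcal/mol in free energy (harmonic, 1 atm) above the reactant at its lowest located minimum at ωB97M-V/def2-TZVP//B3LYP-D3(BJ)/ma-def2-SVP (with p functions on hydrogen) in a conductor-like polarizable continuum model of water.

What depends on the handling of the low modes? Handling them separately, the calculation reaches a barrier that comes to 17.5 kcal/mol in free energy (low modes after Grimme, 1 atm) above the reactant at its lowest located minimum at ωB97M-V/def2-TZVP//B3LYP-D3(BJ)/ma-def2-SVP (with p functions on hydrogen) in a conductor-like polarizable continuum model of water.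

The standard state comes next. Does the height move when it is changed? For the harmonic treatment the step has a barrier that comes to 17.3 kcal/mol in free energy (harmonic, 1 M) above the reactant at its lowest located minimum at ωB97M-V/def2-TZVP//B3LYP-D3(BJ)/ma-def2-SVP (with p functions on hydrogen) in a conductor-like polarizable continuum model of water. For the low-mode treatment it has a barrier that comes to 17.5 kcal/mol in free energy (low modes after Grimme, 1 M) above the reactant at its lowest located minimum at ωB97M-V/def2-TZVP//B3LYP-D3(BJ)/ma-def2-SVP (with p functions on hydrogen) in a conductor-like polarizable continuum model of water.

Now the geometries stay fixed and the method is exchanged. What does each method give for the same saddle point? With the saddle point and the minima on both sides kept as optimised at B3LYP-D3(BJ)/ma-def2-SVP (with p functions on hydrogen), the barrier in electronic energy above the reactant at its lowest located minimum in a conductor-like polarizable continuum model of water comes to 13.2 kcal/mol at B3LYP-D3(BJ)/ma-def2-SVP (with p functions on hydrogen), 18.6 kcal/mol at M06-2X/def2-TZVP, 16.1 kcal/mol at PBE0-D3(BJ)/def2-TZVP, 18.8 kcal/mol at ωB97X-D/def2-TZVP and 19.5 kcal/mol at ωB97M-V/def2-TZVP.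

What does the surrounding medium contribute? Three media can be set beside each other on the same geometries. The barrier, counted from the reactant at its lowest located minimum, falls by 2.9 kcal/mol on the way from the gas phase into a conductor-like polarizable continuum model of dichloromethane, at B3LYP-D3(BJ)/ma-def2-SVP (with p functions on hydrogen), both on the geometries optimised in a conductor-like polarizable continuum model of water, in electronic energy. The barrier, counted from the reactant at its lowest located minimum, falls by 3.5 kcal/mol on the way from the gas phase into a conductor-like polarizable continuum model of acetonitrile, at B3LYP-D3(BJ)/ma-def2-SVP (with p functions on hydrogen), both on the geometries optimised in a conductor-like polarizable continuum model of water, in electronic energy. The barrier, counted from the reactant at its lowest located minimum, falls by 3.7 kcal/mol on the way from the gas phase into a conductor-like polarizable continuum model of water, at B3LYP-D3(BJ)/ma-def2-SVP (with p functions on hydrogen), both on the geometries optimised in a conductor-like polarizable continuum model of water, in electronic energy.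

Where does the step lead? The path shows a -45.4 kcal/mol reaction energy in electronic energy between the minima at the two ends of the path at B3LYP-D3(BJ)/ma-def2-SVP (with p functions on hydrogen) in a conductor-like polarizable continuum model of water. The path ends with a -42.5 kcal/mol reaction energy in electronic energy between the minima at the two ends of the path at ωB97M-V/def2-TZVP//B3LYP-D3(BJ)/ma-def2-SVP (with p functions on hydrogen) in a conductor-like polarizable continuum model of water.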